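How far does the barrier of the step `C[N:8]=[N+:3]=[N-:9].CC(C)(C)C[C:1]#[CH:2]>>CC(C)(C)C[c:1]1[n:9][n:3][n:8](C)[cH:2]1` differ from level to level on one set of optimised structures?

At the saddle point, the bonds change in a ring of five reacting atoms: C1, C2, N8, N3 and N9. The azide `C[N:8]=[N+:3]=[N-:9]` brings a chain of three nitrogens. N8 carries the methyl group, N3 in the middle has the formal positive charge, and N9 at the end has the formal negative charge. The alkyne `[CH:2]#[C:1]CC(C)(C)C` brings the triple bond C1-C2. C2 carries the hydrogen, and C1 carries the methylene group that leads to the tert-butyl group. The new bonds are N8-C2 and N9-C1, and the product `Cn1cc(CC(C)(C)C)nn1` holds a five-membered ring of three nitrogens and two carbons. As drawn, from left to right, this step is a 1,3-dipolar cycloaddition of an azide to an alkyne.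

The saddle point and the minima on both sides were optimised at B3LYP-D3(BJ)/def2-SVP, and every other level is a single point on those geometries. How high is the barrier at each level? What is the reaction energy at each? How large are the differences from the geometry's own level?

Energies are given in electronic energy at B3LYP-D3(BJ)/def2-SVP in the gas phase, unless something else is named, and a barrier is counted from the separated molecules. The calculation gives the step a barrier of 14.9 kcal/mol in electronic energy above the separated molecules at B3LYP-D3(BJ)/def2-SVP in the gas phase. Keeping the name of the method and changing the basis set, single points on those geometries yield a barrier of 14.0 kcal/mol in electronic energy above the separated molecules at B3LYP-D3(BJ)/6-31G(d)//B3LYP-D3(BJ)/def2-SVP in the gas phase. Changing both parts of the name, single points on the same geometries yield a barrier of 22.6 kcal/mol in electronic energy above the separated molecules at ωB97X-D/def2-TZVP//B3LYP-D3(BJ)/def2-SVP in the gas phase.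

Now the two ends of the step, in the same order. The ring compound stands on the product side, and the optimised minima give a reaction energy in electronic energy between the separate, relaxed molecules of the two sides at B3LYP-D3(BJ)/def2-SVP in the gas phase that comes to -74.7 kcal/mol. Next in line stands a reaction energy in electronic energy between the separate, relaxed molecules of the two sides at B3LYP-D3(BJ)/6-31G(d)//B3LYP-D3(BJ)/def2-SVP in the gas phase that comes to -75.7 kcal/mol. The third entry is a reaction energy in electronic energy between the separate, relaxed molecules of the two sides at ωB97X-D/def2-TZVP//B3LYP-D3(BJ)/def2-SVP in the gas phase that comes to -73.6 kcal/mol.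

That leaves the differences in the barrier, again in the same order. In electronic energy in the gas phase, the change from B3LYP-D3(BJ)/def2-SVP to B3LYP-D3(BJ)/6-31G(d)//B3LYP-D3(BJ)/def2-SVP moves the barrier, counted from the separated molecules, by 0.9 kcal/mol, which counts as about the same. For the remaining level, in electronic energy in the gas phase, the change from B3LYP-D3(BJ)/def2-SVP to ωB97X-D/def2-TZVP//B3LYP-D3(BJ)/def2-SVP raises the barrier, counted from the separated molecules, by 7.7 kcal/mol.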